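`C[C:5](=[O:7])[CH:6]=[C:1]=[O:9].COC[C:4]#[CH:8]>>COC[c:4]1[c:1](=[O:9])[cH:6][c:5](C)[o:7][cH:8]1`

`C[C:5](=[O:7])[CH:6]=[C:1]=[O:9].FC(F)(F)[C:4]#[CH:8]>>C[c:5]1[o:7][cH:8][c:4](C(F)(F)F)[c:1](=[O:9])[cH:6]1`

One class holds both reactions shown: taken from left to right as drawn, either one is a [4+2] cycloaddition of an alpha-oxoketene with an alkyne to a 4H-pyran-4-one.

The methoxymethyl member and the trifluoromethyl member start from the same left-hand partner, `C[C:5](=[O:7])[CH:6]=[C:1]=[O:9]`: an acetyl carbon, C5, carrying O7, joined through C6 to the ketene carbon C1, which carries O9. The other molecule on the left is an alkyne with a hydrogen on C8 and the varied group on C4: `[CH:8]#[C:4]COC` in the methoxymethyl member, `[CH:8]#[C:4]C(F)(F)F` in the trifluoromethyl member. The right-hand side holds one molecule, `COC[c:4]1[cH:8][o:7][c:5](C)[cH:6][c:1]1=[O:9]` in the methoxymethyl member and `C[c:5]1[cH:6][c:1](=[O:9])[c:4](C(F)(F)F)[cH:8][o:7]1` in the trifluoromethyl member, built on a six-membered ring of O7, C8, C4, C1, C6 and C5. Two new bonds close that ring: O7-C8 forms and C1-C4 forms. No pair of bonded atoms comes apart as drawn. O7-C5 drops to a single bond, C6-C1 drops to a single bond, C8-C4 drops to a double bond, and C5-C6 rises to a double bond. The changed group is methoxymethyl in one member and trifluoromethyl in the other. It sits on C4 on both sides, directly on an atom whose bonds change, and on the right-hand side C4 stands in the ring between C8 and C1.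

The level B3LYP-D3(BJ)/def2-SVP and electronic energy are common to the four reaction energies; reaction energies are ranked with their signs, the more negative being the lower, and not ranked at 1.0 kcal/mol or less apart; both reaction energies are defined alike: the difference between the separate, relaxed molecules of the two sides, with the left-hand side subtracted; in the solvent model no structure is relaxed again: reactants and products stand as optimised in the gas phase. The methoxymethyl member has a reaction energy of -67.1 kcal/mol in the gas phase, the trifluoromethyl member one of -68.6 kcal/mol; the two differ by 1.5 kcal/mol, with the trifluoromethyl member the lower. In a conductor-like polarizable continuum model of toluene the reaction energy of the methoxymethyl member is -65.8 kcal/mol and that of the trifluoromethyl member -68.7 kcal/mol, so that the trifluoromethyl member lies 2.9 kcal/mol lower. The trifluoromethyl member's reaction energy less the methoxymethyl member's equals the energy of an exchange on paper, in which the trifluoromethyl member's reaction runs forwards and the methoxymethyl member's backwards. Putting the conductor-like model of toluene in place of the gas phase shifts the methoxymethyl member's reaction energy by +1.3 kcal/mol and the trifluoromethyl member's by -0.1 kcal/mol; the difference was -1.5 kcal/mol and becomes -2.9 kcal/mol: a change of 1.4 kcal/mol. In this class, where 333 pairs of 229 reactions are counted, the median shift of a reaction energy is 0.6 kcal/mol in size, the median change of a difference 0.2 kcal/mol; eight in ten differences change by 0.5 kcal/mol or less; a lower member can be named in the gas phase in 217 pairs: in the conductor-like model of toluene the same member is lower in 207, the other in none, and the call is too close in 10; this pair was itself counted. Looking ahead to the next pair of this class, the difference in the conductor-like model of toluene can be put equal to the one in the gas phase, a rule that is off by 0.5 kcal/mol or less eight times out of ten; of the 217 ranked pairs the ranking survives in 207; for a single reaction energy the median shift is 0.6 kcal/mol, two times the difference's 0.2 kcal/mol or more; the 0.5 kcal/mol reflects how the differences scatter, not how accurate the continuum model is. This pair's own difference changes by 1.4 kcal/mol between the two settings, outside the rule's 0.5 kcal/mol; the trifluoromethyl member stays the lower member, in the gas phase and in the conductor-like model of toluene.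

How often such an estimate holds was counted on some computed cases of the class; for further cases it may hold less often.

B3LYP-D3(BJ)/def2-SVP puts the gas-phase reaction energies too low: on the same geometries ωB97M-V/def2-TZVP gives -59.8 kcal/mol for the methoxymethyl member and -61.8 kcal/mol for the trifluoromethyl member.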